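`COC[N:7]=[N+:1]=[N-:2].C[C:9](C)=[CH:3][N+](=O)[O-]>>COC[N:7]1[N:1]=[N:2][C@H:3]([N+](=O)[O-])[C:9]1(C)C`

`C=CC[N:7]=[N+:1]=[N-:2].C[C:9](C)=[CH:3][N+](=O)[O-]>>C=CC[N:7]1[N:1]=[N:2][C@H:3]([N+](=O)[O-])[C:9]1(C)C`

Read from left to right, both reactions drawn here are of one class: each is a 1,3-dipolar cycloaddition of an azide to an alkene.

In both reactions the alkene partner is the same nitroalkene: C3 carries one hydrogen and the nitro group, C9 carries two methyl groups, and a double bond joins C3 and C9. The azide chain is also shared, with N7, N1 and N2 in a row, the formal positive charge on N1 and the formal negative charge on N2. In each reaction N7-C9 forms, N2-C3 forms, and C9-C3 and N7-N1 each drop to a single bond. As drawn, no bond breaks. The one change between the reactions is the group on N7, an atom that gains a bond. In the methoxymethyl member this group is a methylene carbon bonded to an oxygen, and that oxygen bears a methyl group. In the allyl member it is a methylene carbon bonded to a carbon-carbon double bond with a terminal methylene end. Each product is a five-membered ring of three nitrogen and two carbon atoms, a triazoline. In it a double bond links N1 and N2, C3 is a stereocentre with its hydrogen and nitro group, C9 keeps its two methyl groups, and N7 keeps the group that names the member.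

Gaps of 1.0 kcal/mol or less are left uncalled; each structure is optimised at B3LYP-D3(BJ)/def2-SVP, and the harmonic frequencies are computed on it at the same level; the zero of both barriers is the separated molecules; the numbers compared are barriers at B3LYP-D3(BJ)/def2-SVP in the gas phase; for the free energies every molecule counts as an ideal gas at 1 atm and 298.15 K; at the saddle point the two molecules move as one: of two molecules' translation and rotation only one molecule's is left, and the free energy counts that loss where the electronic energy does not. For the methoxymethyl member the barrier in electronic energy is 12.3 kcal/mol, for the allyl member it is 10.9 kcal/mol: the two lie 1.4 kcal/mol apart, and the allyl member has the lower barrier. The methoxymethyl member's barrier stands at 28.0 kcal/mol and the allyl member's at 26.6 kcal/mol in free energy; the allyl member's is the lower by 1.4 kcal/mol. The change from electronic energy to free energy moves the methoxymethyl member's barrier by +15.7 kcal/mol and the allyl member's by +15.7 kcal/mol; the gap, the allyl member's barrier less the methoxymethyl member's, stays at -1.4 kcal/mol: unchanged to the tenth. Taking the counted pairs of the class together, 490 pairs of 505 reactions, a single barrier moves by a median of 13.8 kcal/mol, the gap of a pair by a median of 0.5 kcal/mol, signs left aside; eight of ten gaps stay within 1.0 kcal/mol; 278 of the pairs have a gap that is called in electronic energy: in free energy the order is kept in 222 of these, turned round in none and too close to call in 56; this pair is one of those counted. Where a further pair of the class comes in, what the gap is in electronic energy serves as the estimate in free energy, and eight of ten stay within 1.0 kcal/mol of that; a single barrier is another matter: its median move, 13.8 kcal/mol, is at least twice the gap's, 0.5 kcal/mol; what is counted is what the change of the kind of energy does to a pair's gap, not the error of the harmonic treatment. The gap of this pair moves by 0.0 kcal/mol, which lies within the 1.0 kcal/mol that covers eight cases of ten; and the order stands: the lower barrier is the allyl member's in electronic energy and in free energy.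

How often such an estimate holds was counted on some computed cases of the class; for further cases it may hold less often.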